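Start with the drawing: `FC(F)(F)c1cccc([S@H+:5][SiH2-:3])c1>>FC(F)(F)c1cccc([S:5][SiH3:3])c1`. On the left, S5 sits on a benzene ring, and the trifluoromethyl group stands meta to it on that ring. S5 also carries H5 and a formal positive charge. Its other neighbour is Si3, which carries two hydrogens of its own and a formal negative charge. The left-hand structure thus holds opposite charges on two neighbouring atoms, one on sulfur and one on silicon. On the right both charges are gone: S5 keeps the ring and Si3, and the former H5 now sits on Si3, which carries three hydrogens in all. The ring and its trifluoromethyl group look the same on both sides of the arrow.

The step drawn here, read from left to right, is a shift of a hydrogen from sulfur to silicon in the Lewis adduct of a silylene with a single thiol molecule, the second half of the insertion into the S-H bond, computed in the gas phase.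

Count the atoms and nothing is gained or lost: this is one molecule rearranging, with H5 the only atom that changes partners. The drawing asks for this much: Si3-H5 forms and S5-H5 breaks. S5 and Si3 stay joined on both sides of the arrow. A chemist reading this step wants to know where the top of the climb sits, what the move costs, and what is still to come beyond the top.

Here the level is B3LYP-D3(BJ)/def2-SVP in the gas phase, energies are told in electronic energy and a barrier is measured from the minimum at the reactant end of the path, save where something else is named. Likewise, by bond order is meant the Wiberg bond order in the IAO basis, by charge the IAO charge.

Now watch H5 and its two bonds, Si3-H5 and S5-H5. 1% of the way along the stretch of the path in which the bonds change, the electronic energy at B3LYP-D3(BJ)/def2-SVP in the gas phase lies 7.9 kcal/mol above the minimum at the reactant end of the path; Si3-H5 measures 2.34 Å (bond order 0.05), S5-H5 measures 1.37 Å (0.91).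

Where does the transition state lie? 59% of the stretch of the path in which the bonds change lies before the transition state.

Judged by the bonds, what kind of transition state is it? Early or late is judged here by the bond orders: on average the two forming and breaking bonds have come 55% of their way at the transition state (early under 40%, late over 60%), which makes it central; the place on the way, in per cent of the stretch, is a second measure.

What does it cost to carry H5 from S5 over to Si3? The calculation gives a barrier that comes to 11.4 kcal/mol in electronic energy above the minimum at the reactant end of the path at B3LYP-D3(BJ)/def2-SVP in the gas phase. Next to it stands a barrier that comes to 16.3 kcal/mol in electronic energy above the minimum at the reactant end of the path at ωB97M-V/def2-TZVP//B3LYP-D3(BJ)/def2-SVP in the gas phase.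

Along the path the bonds change in one stage.

Turn again to Si3-H5 and S5-H5. 98% of the way along the stretch of the path in which the bonds change, the electronic energy at B3LYP-D3(BJ)/def2-SVP in the gas phase lies 4.1 kcal/mol above the minimum at the reactant end of the path; Si3-H5 measures 1.50 Å (bond order 0.88), S5-H5 measures 2.06 Å (0.10). At 98% of that stretch the path is not yet at its end: the energy there lies 51.8 kcal/mol above the minimum at the product end of the path. For the whole step, the calculation gives a reaction energy that comes to -47.7 kcal/mol in electronic energy between the minima at the two ends of the path at B3LYP-D3(BJ)/def2-SVP in the gas phase.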